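Question: for the addition of `CC(=O)[C:5]#[N+:3][O-:9]` to `[CH2:7]=[CH:6]CC#N`, what does the barrier come to when the level of theory is changed and the structures are kept?

At the saddle point the reacting atoms form a ring of five atoms: C5, N3 and O9 of the one molecule, C6 and C7 of the other. The labelled reaction is `CC(=O)[C:5]#[N+:3][O-:9].N#CC[CH:6]=[CH2:7]>>CC(=O)[C:5]1=[N:3][O:9][C@H:6](CC#N)[CH2:7]1`. In `CC(=O)[C:5]#[N+:3][O-:9]` the carbon C5 bears an acetyl group and is drawn with a triple bond to N3, which carries a formal positive charge; O9, at the end, carries the formal negative charge. In `N#CC[CH:6]=[CH2:7]` the double bond lies between C6, which bears the cyanomethyl group, and the methylene end C7. Two bonds form: C5-C7 is a new bond between carbon atoms, and O9-C6 is a new bond between oxygen and carbon. In the drawn structures C5-N3 goes from a triple to a double bond, and C7-C6 drops to a single bond. The product `CC(=O)[C:5]1=[N:3][O:9][C@H:6](CC#N)[CH2:7]1` is a five-membered heterocycle in which both formal charges are gone, with the acetyl group still on C5 and the cyanomethyl group on C6, now a stereocentre.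

The saddle point and the minima on both sides were optimised once, and every further level is a single point on those structures. For the energies a convention is needed: the level is B3LYP-D3(BJ)/def2-SVP in the gas phase and the energies are given in electronic energy, unless something else is named; a barrier is counted from the separated molecules.

Two things are open. Which way, and by how much, does each of the other four levels move the barrier? And how high does the barrier then stand at each of them?

The shifts come before the barriers, beginning with the same functional in the other basis set: in electronic energy in the gas phase, the change from B3LYP-D3(BJ)/def2-SVP to B3LYP-D3(BJ)/def2-TZVP//B3LYP-D3(BJ)/def2-SVP raises the barrier, counted from the separated molecules, by 2.3 kcal/mol. Next in the order of names, in electronic energy in the gas phase, the change from B3LYP-D3(BJ)/def2-SVP to M06-2X/6-31G(d)//B3LYP-D3(BJ)/def2-SVP raises the barrier, counted from the separated molecules, by 2.9 kcal/mol. For the third of them, in electronic energy in the gas phase, the change from B3LYP-D3(BJ)/def2-SVP to PBE0-D3(BJ)/def2-TZVP//B3LYP-D3(BJ)/def2-SVP raises the barrier, counted from the separated molecules, by 2.3 kcal/mol. For the fourth, in electronic energy in the gas phase, the change from B3LYP-D3(BJ)/def2-SVP to ωB97M-V/def2-TZVP//B3LYP-D3(BJ)/def2-SVP raises the barrier, counted from the separated molecules, by 4.3 kcal/mol.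

The barriers themselves stand in the same order of levels: with the saddle point and the minima on both sides kept as optimised at B3LYP-D3(BJ)/def2-SVP, the barrier in electronic energy above the separated molecules in the gas phase comes to 3.9 kcal/mol at B3LYP-D3(BJ)/def2-SVP, 6.2 kcal/mol at B3LYP-D3(BJ)/def2-TZVP, 6.8 kcal/mol at M06-2X/6-31G(d), 6.2 kcal/mol at PBE0-D3(BJ)/def2-TZVP and 8.2 kcal/mol at ωB97M-V/def2-TZVP.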